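How far does the barrier of this step depend on the way it is calculated, and what do I allow for on a next step of the same class?

Start with the groups on the reacting atoms in `C[C:3]#[N+:7][N-:4][C:6](F)=[CH2:1]>>C[C:3]1=[N:7][N:4]=[C:6](F)[CH2:1]1`: C3 carries a methyl group, C6 carries a fluorine atom, and C1 is a methylene end with two hydrogens. As drawn, from left to right, this step is a 1,5-electrocyclisation of an N-vinyl nitrile imine.

Now read the reactant along its chain. C3 is triply bonded to N7, which bears the formal positive charge. N7 is joined to N4, which bears the formal negative charge. N4 is joined to C6, and C6 is doubly bonded to C1. Five atoms therefore run from C3 to C1, and these two carbons are the ends of an open chain. Neither nitrogen carries any group beyond its neighbours in the chain. The fluorine stands on the inner carbon of the vinyl part, and the methyl group stands on the carbon of the nitrile imine part.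

Four drawn bonds change. C3-C1 forms, and it is the one new bond between the two ends. C3-N7 drops to a double bond. C6-C1 drops to a single bond. N4-C6 rises to a double bond.

What is new in the product is a neutral five-membered ring, closed through C3-C1, with both formal charges gone. C1 is now a ring methylene between C3 and C6, C3 bears the methyl group on its double bond to N7, and C6 bears the fluorine on its double bond to N4.

Gas phase, electronic energies, barriers from the reactant at its lowest located minimum; the geometries come from B3LYP-D3(BJ)/def2-SVP. From M06-2X/def2-TZVP to ωB97M-V/def2-TZVP this step's barrier goes from 19.4 kcal/mol to 15.4 kcal/mol: by -4.0 kcal/mol. Its class, 52 steps computed alike, has a median of -4.8 kcal/mol for that change, with eight of ten from -5.1 kcal/mol to -3.7 kcal/mol: this step lies inside that span. The barrier at M06-2X/def2-TZVP with the class's median added came within 1.1 kcal/mol of the barrier at ωB97M-V/def2-TZVP in eight of ten or more of these steps: allow for as much on a next step of the class. On this step itself 19.4 kcal/mol with the median added gives 14.6 kcal/mol, 0.8 kcal/mol from the 15.4 kcal/mol at ωB97M-V/def2-TZVP: within that allowance; without the median added the miss is 4.0 kcal/mol; this step is one of the 52 steps counted.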